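`Clc1cccc([C:1]#[N+:5][CH-:10]/[CH:4]=[CH:6]\[CH3:2])c1`

A new H2-C1 bond has to be made and the H2-C2 bond has to be broken in `Clc1cccc([C:1]#[N+:5][CH-:10]/[CH:4]=[CH:6]\[CH3:2])c1>>Clc1cccc(/[CH:1]=[N:5]/[CH:10]=[CH:4]\[CH:6]=[CH2:2])c1`. The step drawn here, read from left to right, is a [1,6] shift of hydrogen from a methyl group, cis to the dipole on the far carbon of the vinyl group, to the nitrile carbon of a C-vinyl nitrile ylide, giving a 2-azatriene. The reactant `[CH3:2]/[CH:6]=[CH:4]\[CH-:10][N+:5]#[C:1]c1cccc(Cl)c1` is drawn as a chain of six heavy atoms that runs from C1 through N5, C10, C4 and C6 to C2. C1 carries no hydrogen: it bears a phenyl ring with a chlorine in the meta position and is triply bonded to N5, which has the formal positive charge. C10 has the formal negative charge and one hydrogen, and is joined to C4 by a single bond. C4 and C6 bear one hydrogen each and share the cis double bond. C2 is the methyl carbon, and H2 is one of its three hydrogens. In the product `[CH2:2]=[CH:6]/[CH:4]=[CH:10]\[N:5]=[CH:1]\c1cccc(Cl)c1`, which has no formal charges, C1 bears the former H2 and is doubly bonded to N5, and C2 is a terminal methylene carbon. C2-C6 rises to a double bond, C4-C10 rises to a double bond, and C6-C4 drops to a single bond. Geometries from B3LYP-D3(BJ)/def2-SVP; on them electronic energies in the gas phase, barriers from the reactant at its lowest located minimum. At B3LYP/def2-SVP this step's barrier is 14.5 kcal/mol, at B3LYP-D3(BJ)/def2-SVP 11.8 kcal/mol: a move by -2.7 kcal/mol. That move has a median of -1.9 kcal/mol in its class (166 steps computed alike) and runs from -3.2 kcal/mol to -0.7 kcal/mol in eight of ten: this step lies inside that span. The class's median added to the barrier at B3LYP/def2-SVP estimates the barrier at B3LYP-D3(BJ)/def2-SVP for a next step computed alike, 1.3 kcal/mol being the allowance: eight of ten or more of the counted steps lay inside. With no median added, this step's two barriers, 14.5 kcal/mol and 11.8 kcal/mol, are 2.7 kcal/mol apart; the class's median added gives a sum of 12.6 kcal/mol, 0.8 kcal/mol away: within the allowance. This step does not belong to the 166 steps counted.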